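On seeing `C[C:8]1=[C:6](F)[CH2:7][O:2][S@@:3](=O)[CH2:1]1>>C[C:8]([C:6](F)=[CH2:7])=[CH2:1].O=[S:3]=[O:2]` the forecaster thought of a six-membered ring coming apart into a diene and sulfur dioxide. As drawn, from left to right, this step is a retro-hetero-Diels-Alder loss of sulfur dioxide from a sultine to a diene.

Let us walk round the ring on the board. C1 is a methylene joined to S3, and S3 carries O2 and a second oxygen. O2 is joined to the methylene C7, C7 is joined to C6, which bears the fluorine, and C6 is double-bonded to C8, which bears the methyl group and closes the ring back to C1. Reading across the arrow, we see that C1-S3 and C7-O2 break. C8-C6 drops to a single bond, while C1-C8 and C6-C7 rise to double bonds. O2-S3 rises to a double bond as well, in the sulfur dioxide that leaves.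

Now we go through what somebody holding only these drawings would reason toward. The forecaster reasoned that C1-S3 was long and weak already in the reactant. It argued that the sulfur of that bond was bound for a very stable fragment. In the forecaster's view C7-O2 was the shorter and stronger bond. The forecaster expected both bonds to be stretched at the transition state, with C1-S3 stretched by the greater fraction. The forecaster thought the methyl group on C8 should ease the process slightly. It reasoned that the stability of the departing sulfur dioxide should ease the climb as well. The forecaster reasoned that the forming pi system would partly compensate for the two breaking bonds. It concluded that the transition state should be central. The forecaster guessed one figure for the barrier and one for each of the two lengths.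

Now to the calculation. Here the level is ωB97M-V/def2-TZVP//B3LYP-D3(BJ)/def2-SVP in the gas phase, energies are told in electronic energy with zero-point energy and a barrier is measured from the minimum at the reactant end of the path, save where something else is named. How high is the pass? The climb comes out as a 23.4 kcal/mol barrier in electronic energy with zero-point energy above the minimum at the reactant end of the path at ωB97M-V/def2-TZVP//B3LYP-D3(BJ)/def2-SVP in the gas phase. The blind forecast of 27.0 kcal/mol for the barrier in electronic energy with zero-point energy above the minimum at the reactant end of the path at ωB97M-V/def2-TZVP//B3LYP-D3(BJ)/def2-SVP in the gas phase was 3.6 kcal/mol too high. For the whole step the calculation gives a reaction energy of 2.3 kcal/mol in electronic energy with zero-point energy between the minima at the two ends of the path at ωB97M-V/def2-TZVP//B3LYP-D3(BJ)/def2-SVP in the gas phase.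

What does the top of the pass look like? The transition state carries a single imaginary frequency of 388i cm-1. The path runs in one stage. The reacting atoms form a ring of six atoms in this endo transition state.

We take the carbon-sulfur bond next. We start from C1-S3 measuring 1.85 Å at the reactant end of the path and move to C1-S3 measuring 2.19 Å at the transition state. The forecast of 2.45 Å for C1-S3 was 0.26 Å too long. On the oxygen side we start from C7-O2 measuring 1.42 Å at the reactant end of the path and move to C7-O2 measuring 1.97 Å at the transition state. The forecast of 2.05 Å for C7-O2 was 0.08 Å too long, which counts as a hit. The guess that C1-S3 would be stretched by the greater fraction does not hold: C7-O2 is the more stretched of the two. Now the motion across the pass: C1-S3 makes up 21% of the stretching of the two breaking bonds in the imaginary mode, and C7-O2 makes up 79% of the stretching of the two breaking bonds in the imaginary mode.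

Let us settle the yardstick for the electrons: by bond order is meant the Wiberg bond order in the IAO basis, by charge the IAO charge, at B3LYP-D3(BJ)/def2-SVP. The two breaking bonds show a bond order of 0.47 for C1-S3 at the transition state and a bond order of 0.41 for C7-O2. The carbon skeleton shows a bond order of 1.31 for C1-C8, a bond order of 1.39 for C6-C7 and a bond order of 1.38 for C8-C6. The departing fragment has a bond order of 1.09 for O2-S3.

We set the charges side by side, atom by atom. O2 carries a charge of -0.56 e on O2 at the reactant end of the path and then a charge of -0.69 e on O2 at the transition state. C7 carries a charge of -0.07 e on C7 at the reactant end of the path and then a charge of -0.16 e on C7 at the transition state.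

How far have the bonds come? C1-S3 has made 48% of its change in bond order, and C7-O2 has made 59% of its change in bond order. On average the two breaking bonds stand at 53% of their change in bond order, and the calculation gives a synchronicity of 0.90 at the transition state. As for the look of the transition state, the blind forecast that the transition state would be central holds: the transition state is central.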